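Read from the left side of `CC(=O)OC[S@:2]([CH2:5][CH:1]=[CH2:3])=[N:9]C(C)=O>>CC(=O)OC[S:2][N:9](C(C)=O)[CH2:3][CH:1]=[CH2:5]`, sulfur S2 carries an acetoxymethyl group and an allyl group attached through its methylene carbon C5, and a double bond joins S2 to N9, which bears an acetyl group. At the far end of the allyl group, the methine carbon C1 is joined by a double bond to the terminal methylene carbon C3. As drawn, from left to right, this step is a [2,3] rearrangement of an allyl sulfilimine to an N-allyl sulfenamide. The reactant `[CH2:3]=[CH:1][CH2:5][S@@:2](COC(C)=O)=[N:9]C(C)=O` and the product `[CH2:5]=[CH:1][CH2:3][N:9]([S:2]COC(C)=O)C(C)=O` are open-chain isomers, and neither is drawn with a formal charge. The reacting atoms make up the chain N9, S2, C5, C1, C3, and the new bond joins the two ends of that chain. The C3-N9 bond is new on the product side, and the C5-S2 bond is gone. C1-C5 rises to a double bond, and C3-C1 drops to a single bond. The sulfur-nitrogen bond is drawn double in the reactant and single in the product. In the product, N9 is the nitrogen of an acetamide and holds the allyl group through C3, with C5 now the terminal methylene carbon. S2 is drawn with a defined configuration in the reactant; in the product it has two bonds and carries no stereo mark. Each reaction energy is the difference between the reactant and the product, each at its lowest located minimum: what the product side has, less what the reactant side has; the level is B3LYP-D3(BJ)/def2-SVP in the gas phase, for geometries and harmonic frequencies too; throughout this class one molecule becomes another. This step's reaction energy is -31.1 kcal/mol in electronic energy and -29.9 kcal/mol with zero-point energy: a correction of +1.2 kcal/mol. Zero-point energy is what vibrations hold even at absolute zero, and the correction is its change from the reactant side to the product side; as many molecules leave as entered, and what changes is how stiff the vibrations are. Taking every class together, over 17,607 computed steps in which one molecule becomes another, none larger than 26 non-hydrogen atoms, the corrections centre on a median of 0.0 kcal/mol, with four in five between -0.9 kcal/mol and +1.9 kcal/mol; so the rule by the count of molecules reads, for a step of no known class: its electronic reaction energy unchanged, with 1.9 kcal/mol as the margin. The 70 steps counted for this class have their median correction at +1.1 kcal/mol, and four in five of the corrections lie between +0.6 kcal/mol and +1.3 kcal/mol; this step's own correction lies inside that range. On a further step of the class the estimate of the reaction energy with zero-point energy is its electronic reaction energy plus 1.1 kcal/mol, with a margin of 0.5 kcal/mol (how far that range reaches from its median: at least four in five of the counted steps stay within that margin); the margins told here describe the correction's spread, not the reaction energy's accuracy. Worked on this step, the rule by the count of molecules keeps -31.1 kcal/mol; the calculation has -29.9 kcal/mol; the two lie 1.2 kcal/mol apart, inside the count's margin of 1.9 kcal/mol. The class's rule, worked likewise: -31.1 kcal/mol plus 1.1 kcal/mol gives -30.0 kcal/mol, and that lies 0.1 kcal/mol from the computed -29.9 kcal/mol, inside the class's margin of 0.5 kcal/mol; of the two the class's rule lands nearer. The def2-SVP basis is too small for the bonds of oxidised sulfur. With the geometries unchanged, a better level, ωB97M-V/def2-TZVP, gives this step an electronic reaction energy of -24.9 kcal/mol.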